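How far apart do the two reacting carbons stand at the transition state, and how high is the climb to it?

Let us put the step on the board: `c1(C([C:2](CC)=[CH2:3])=O)ccc(c(Cl)c1Cl)OCC(N1CCN(S(=O)(c2c3c(ccc2)cccn3)=O)CC1)=O.C1[CH:8]CCCC1>>O(c1ccc(C(=O)[C:2](CC)[CH2:3][CH:8]2CCCCC2)c(c1Cl)Cl)CC(=O)N1CCN(S(=O)(c2c3ncccc3ccc2)=O)CC1`

The step is an addition of a carbon radical to the unsubstituted end of an alkene that bears a carbonyl group.

We read the reacting atoms off the drawing. C3 is the methylene carbon, with two hydrogens and a double bond to C2. C2 carries an ethyl group and a carbonyl carbon, and that carbonyl carbon bears a benzene ring with two chlorine atoms and a long tail joined through an ether oxygen. C8 is the radical carbon of the six-membered ring, and it carries one hydrogen.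

One bond forms, C3-C8. C3-C2, double in the substrate, turns into a single bond in the product. The product is drawn with its unpaired electron on C2.

That leaves us with some questions. How long is C3-C8 in the transition structure, set beside the finished bond in the product? How long is C3-C2 in the reactant, the transition state and the product? And where do the energies stand?

The optimised transition state has C3-C8 of length 2.43 Å at the saddle, against a C3-C8 distance of 1.54 Å at the path's end. For the other bond we set three structures side by side: a C3-C2 distance of 1.33 Å in the path's first minimum, a C3-C2 distance of 1.35 Å in the transition structure and a C3-C2 distance of 1.49 Å at the end of the path.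

Now we turn to the energies, and here counting starts at the two partners' complex, with gas-phase electronic energy.

Structures and energies were obtained with OrbMol v2 (a neural network potential).

How high is the climb? The calculation puts it at a 4.4 kcal/mol barrier. And where does the product side stand? For the whole step we have a reaction energy of -32.8 kcal/mol, from start to end of the path. One arrangement and conformer of the partners was followed, and a lower one may exist. The potential was built to copy ωB97M-V in def2-TZVPD.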